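Question: for the addition of `C[C:9]#[C:8]O` to `C[C:4](N)=[O:2]`, which bonds change, and what does each level of theory applied to this step give for its barrier?

At the saddle point the reacting atoms C4, O2, C8 and C9 form a ring of four atoms. The labelled reaction is `C[C:9]#[C:8]O.C[C:4](N)=[O:2]>>C[C:9]1=[C:8](O)[O:2][C:4]1(C)N`. In the alkyne `C[C:9]#[C:8]O`, C9 carries a methyl group and C8 carries a hydroxyl group. In the amide `C[C:4](N)=[O:2]`, C4 carries a methyl group and an amino group and is doubly bonded to O2. Two bonds form: C4-C9 forms, and O2-C8 forms. C4-O2 drops to a single bond. The triple bond C8-C9 is drawn as a double bond in the product `C[C:9]1=[C:8](O)[O:2][C:4]1(C)N`, whose ring holds one oxygen and three carbons. C4 keeps its methyl and amino groups, and C8 keeps its hydroxyl group.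

The saddle point and the minima on both sides of it were optimised at B3LYP-D3(BJ)/def2-SVP; each other level enters as a single point on those structures. Two things are open. How high is the barrier at the level of the optimisation? What do the two other levels give for the same climb?

A convention comes before the energies: what follows is electronic energy at B3LYP-D3(BJ)/def2-SVP in the gas phase wherever nothing else is named, with each barrier counted from the separated molecules. For the level of the optimisation, the calculation finds a 42.3 kcal/mol barrier in electronic energy above the separated molecules at B3LYP-D3(BJ)/def2-SVP in the gas phase. The single points with the same basis set yield a 47.0 kcal/mol barrier in electronic energy above the separated molecules at B3LYP/def2-SVP//B3LYP-D3(BJ)/def2-SVP in the gas phase. The remaining level returns a 45.4 kcal/mol barrier in electronic energy above the separated molecules at M06-2X/def2-TZVP//B3LYP-D3(BJ)/def2-SVP in the gas phase.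

Now the shifts, in the same order of levels. Set against B3LYP-D3(BJ)/def2-SVP, B3LYP/def2-SVP//B3LYP-D3(BJ)/def2-SVP raises the barrier, counted from the separated molecules, by 4.7 kcal/mol, both in electronic energy in the gas phase. Set against B3LYP-D3(BJ)/def2-SVP, M06-2X/def2-TZVP//B3LYP-D3(BJ)/def2-SVP raises the barrier, counted from the separated molecules, by 3.2 kcal/mol, both in electronic energy in the gas phase.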